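`COC(=O)[N-:1][N+:6](C)=[CH2:5].CS[C:3]#[C:8]C`

Let us start with what has to change. C5-C3 forms and N1-C8 forms, while C5-N6 drops to a single bond and C3-C8 drops to a double bond. On the board we have `[CH2:5]=[N+:6](C)[N-:1]C(=O)OC`, where N1 carries the ester group and the formal negative charge, N6 carries a methyl group and the formal positive charge, and C5 is a methylene end. Its partner is `C[C:8]#[C:3]SC`, with a methylthio group on C3 and a methyl group on C8. Join C5 to C3 and N1 to C8, and the five-membered ring of `COC(=O)[N:1]1[C:8](C)=[C:3](SC)[CH2:5][N:6]1C` closes through N1, N6, C5, C3 and C8.

We locate the saddle point and the minima on both sides at B3LYP-D3(BJ)/def2-SVP in the gas phase, and every other level we use is a single point on those geometries. That leaves two questions for us. How high is the barrier at the level of the geometries? And what does each of the other levels give for this same saddle point?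

To keep our numbers straight, energies are given in electronic energy at B3LYP-D3(BJ)/def2-SVP in the gas phase, unless something else is named, and a barrier is counted from the separated molecules. For the level of the geometries, we write down a barrier of 0.1 kcal/mol in electronic energy above the separated molecules at B3LYP-D3(BJ)/def2-SVP in the gas phase. Now we keep those geometries and go through the single points one by one. Our list opens with a barrier of 4.3 kcal/mol in electronic energy above the separated molecules at M06-2X/6-311+G(d,p)//B3LYP-D3(BJ)/def2-SVP in the gas phase. Beside it we write a barrier of 6.8 kcal/mol in electronic energy above the separated molecules at M06-2X/def2-TZVP//B3LYP-D3(BJ)/def2-SVP in the gas phase. Then comes a barrier of 3.2 kcal/mol in electronic energy above the separated molecules at PBE0-D3(BJ)/def2-TZVP//B3LYP-D3(BJ)/def2-SVP in the gas phase. The last entry on the board is a barrier of 5.0 kcal/mol in electronic energy above the separated molecules at ωB97M-V/def2-TZVP//B3LYP-D3(BJ)/def2-SVP in the gas phase.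

Now we turn to the two ends of the step, `COC(=O)N1C(C)=C(SC)CN1C` against its two reactants. We begin with a reaction energy in electronic energy between the separate, relaxed molecules of the two sides at B3LYP-D3(BJ)/def2-SVP in the gas phase that comes to -68.4 kcal/mol. The single points then give a reaction energy in electronic energy between the separate, relaxed molecules of the two sides at M06-2X/6-311+G(d,p)//B3LYP-D3(BJ)/def2-SVP in the gas phase that comes to -66.2 kcal/mol. Beside it stands a reaction energy in electronic energy between the separate, relaxed molecules of the two sides at M06-2X/def2-TZVP//B3LYP-D3(BJ)/def2-SVP in the gas phase that comes to -62.9 kcal/mol. The third entry is a reaction energy in electronic energy between the separate, relaxed molecules of the two sides at PBE0-D3(BJ)/def2-TZVP//B3LYP-D3(BJ)/def2-SVP in the gas phase that comes to -69.0 kcal/mol. We close this column with a reaction energy in electronic energy between the separate, relaxed molecules of the two sides at ωB97M-V/def2-TZVP//B3LYP-D3(BJ)/def2-SVP in the gas phase that comes to -67.3 kcal/mol.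

Back to the barrier: how far does each single point stand from the number we began with? We take them in the same order. For our first entry, set against B3LYP-D3(BJ)/def2-SVP, M06-2X/6-311+G(d,p)//B3LYP-D3(BJ)/def2-SVP raises the barrier, counted from the separated molecules, by 4.2 kcal/mol, both in electronic energy in the gas phase. For the second, set against B3LYP-D3(BJ)/def2-SVP, M06-2X/def2-TZVP//B3LYP-D3(BJ)/def2-SVP raises the barrier, counted from the separated molecules, by 6.7 kcal/mol, both in electronic energy in the gas phase. For the third, set against B3LYP-D3(BJ)/def2-SVP, PBE0-D3(BJ)/def2-TZVP//B3LYP-D3(BJ)/def2-SVP raises the barrier, counted from the separated molecules, by 3.1 kcal/mol, both in electronic energy in the gas phase. And for the last entry on our list, set against B3LYP-D3(BJ)/def2-SVP, ωB97M-V/def2-TZVP//B3LYP-D3(BJ)/def2-SVP raises the barrier, counted from the separated molecules, by 4.9 kcal/mol, both in electronic energy in the gas phase.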